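How high is the barrier when `C[CH:4]=[C:8]=O` meets `N#Cc1cccc([CH:7]=[O:5])c1`, and what becomes of that number at another level of theory?

Let us start with what the drawings show. In the ketene, C4 carries a methyl group and one hydrogen. It is double-bonded to C8, which in turn carries a doubly bonded oxygen. In the aldehyde, C7 carries one hydrogen and a benzene ring, and O5 is its carbonyl oxygen. The same benzene ring bears a cyano group in the meta position. The product is `C[C@H:4]1[C:8](=O)[O:5][C@H:7]1c1cccc(C#N)c1`, and it holds a four-membered ring. Walk round that ring and you pass C4, C8, O5 and C7 before you are back at C4. So C4-C7 forms, C8-O5 forms, C4-C8 drops to a single bond, and C7-O5 drops to a single bond.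

The saddle point of this step and the minima on both sides were optimised at B3LYP-D3(BJ)/def2-SVP. Every other level you meet here is a single point on those structures. That leaves us three plain questions. How high is the barrier at each level? What is the reaction energy at each? And what is the shift in the barrier against the level of the geometries?

The level is B3LYP-D3(BJ)/def2-SVP in the gas phase and the energies are given in electronic energy, unless something else is named; a barrier is counted from the separated molecules.

We begin with the level of the geometries. Here the calculation finds an 18.4 kcal/mol barrier in electronic energy above the separated molecules at B3LYP-D3(BJ)/def2-SVP in the gas phase. For the whole step, from the two reactants to the ring product, it arrives at a -30.6 kcal/mol reaction energy in electronic energy between the separate, relaxed molecules of the two sides at B3LYP-D3(BJ)/def2-SVP in the gas phase.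

Now take the level that changes the basis set and keeps the rest, B3LYP-D3(BJ)/6-31G(d). Its single points come to a 17.2 kcal/mol barrier in electronic energy above the separated molecules at B3LYP-D3(BJ)/6-31G(d)//B3LYP-D3(BJ)/def2-SVP in the gas phase. The whole step comes out as a -31.4 kcal/mol reaction energy in electronic energy between the separate, relaxed molecules of the two sides at B3LYP-D3(BJ)/6-31G(d)//B3LYP-D3(BJ)/def2-SVP in the gas phase. Now for the shift: in electronic energy in the gas phase, the change from B3LYP-D3(BJ)/def2-SVP to B3LYP-D3(BJ)/6-31G(d)//B3LYP-D3(BJ)/def2-SVP lowers the barrier, counted from the separated molecules, by 1.1 kcal/mol.

One level remains, and it differs in both functional and basis set. Its single points yield a 24.3 kcal/mol barrier in electronic energy above the separated molecules at M06-2X/6-311+G(d,p)//B3LYP-D3(BJ)/def2-SVP in the gas phase. For the whole step, the calculation yields a -31.0 kcal/mol reaction energy in electronic energy between the separate, relaxed molecules of the two sides at M06-2X/6-311+G(d,p)//B3LYP-D3(BJ)/def2-SVP in the gas phase. And the shift for this pair of levels is the last thing you asked about: in electronic energy in the gas phase, the change from B3LYP-D3(BJ)/def2-SVP to M06-2X/6-311+G(d,p)//B3LYP-D3(BJ)/def2-SVP raises the barrier, counted from the separated molecules, by 5.9 kcal/mol.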